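Which bonds have to be made and broken to get across `O=[N+]([O-])c1cccc([C:3]#[N+:6][O-:2])c1.C[C:5]#[CH:9]>>C[c:5]1[c:3](-c2cccc([N+](=O)[O-])c2)[n:6][o:2][cH:9]1`?

Two bonds have to be made, C3-C5 and O2-C9, and the triple bonds C3-N6 and C5-C9 each drop to a double bond.

As drawn, from left to right, this step is a 1,3-dipolar cycloaddition of a nitrile oxide to an alkyne.

Take the left side of the arrow one molecule at a time. One molecule is the nitrile oxide `O=[N+]([O-])c1cccc([C:3]#[N+:6][O-:2])c1`, whose reacting part is a chain of three atoms, C3, N6 and O2, with a formal positive charge on N6 and a formal negative charge on O2. C3 also carries a benzene ring, and that ring bears a nitro group in the meta position. The other molecule is propyne, `[CH:9]#[C:5]C`, whose two alkyne carbons differ: C5 bears the methyl group and C9 bears a hydrogen.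

Now cross the arrow. The product, `C[c:5]1[cH:9][o:2][n:6][c:3]1-c1cccc([N+](=O)[O-])c1`, is one molecule, an isoxazole, and its ring has five atoms, in the order O2, N6, C3, C5 and C9. Both formal charges are gone on the product side as drawn, and no pair of atoms bonded on the left has come apart on the right. Which alkyne carbon meets which end of the nitrile oxide can be read from the labels. The methyl group stands on C5, beside the aryl ring on C3, and the hydrogen stands on C9, beside O2.

Throughout this class two molecules become one; geometries, harmonic frequencies and energies are all computed at B3LYP-D3(BJ)/def2-SVP in the gas phase; a reaction energy here is the product side's energy less the reactant side's, taken between the separate, relaxed molecules of the two sides; each species counts as an ideal gas at 1 atm, 298.15 K.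

This step has an electronic reaction energy of -80.1 kcal/mol; in free energy it stands at -62.3 kcal/mol: a correction of +17.8 kcal/mol.

+14.1 kcal/mol is the entropy term by itself: two freely moving molecules have become one, which trades translation and rotation for vibration; the rest of the correction, +3.7 kcal/mol, is zero-point energy and thermal enthalpy.

Taking every class together, over 22,021 computed steps in which two molecules become one, none larger than 28 non-hydrogen atoms, the median correction is +18.1 kcal/mol, four in five from +16.1 kcal/mol to +19.7 kcal/mol; without a class to go by, the estimate is the electronic reaction energy plus 18.1 kcal/mol, give or take 2.0 kcal/mol. That margin comes from the classes counted, most of them cycloadditions, and does not hold for every class: many steps that join two molecules add only about 15 kcal/mol.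

Set apart as this class, 231 counted steps show a median correction of +18.6 kcal/mol, with +17.1 kcal/mol to +20.4 kcal/mol for four in five; this step lies inside that range.

The finer rule puts the reaction energy in free energy of a further step of the class at its electronic reaction energy plus 18.6 kcal/mol, margin 1.8 kcal/mol, as far as that range reaches from the median; both margins are on the correction between the two kinds of energy, neither on the level's own error.

This step by the coarser rule: -62.0 kcal/mol, against -62.3 kcal/mol from the calculation, a gap of 0.3 kcal/mol, inside that rule's margin of 2.0 kcal/mol.

By the class's median, -80.1 kcal/mol plus 18.6 kcal/mol, the estimate for this step is -61.5 kcal/mol: a gap of 0.8 kcal/mol to the computed -62.3 kcal/mol, inside the class's margin of 1.8 kcal/mol; on this step the rule by the count of molecules is the closer of the two.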